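`CC(=O)c1ccc([N:5]2[CH2:9][CH2:2][C:6]2=O)cc1>>CC(=O)c1ccc([N:5]=[C:6]=O)cc1.[CH2:9]=[CH2:2]`

`COc1ccc([N:5]2[CH2:9][CH2:2][C:6]2=O)cc1>>COc1ccc([N:5]=[C:6]=O)cc1.[CH2:9]=[CH2:2]`

The two reactions drawn here belong to one class: read from left to right, each is a [2+2] cycloreversion of a beta-lactam to an alkene and an isocyanate.

One group is changed between the 4-acetylphenyl member and the 4-methoxyphenyl member, and it is the aryl group on N5: a benzene ring with an acetyl group para to N5 in the 4-acetylphenyl member, and a benzene ring with a methoxy group para to N5 in the 4-methoxyphenyl member. Each starting material is a plain beta-lactam, a four-membered ring of one nitrogen, one carbonyl carbon and two methylene carbons. Going round the ring, the atoms run N5, C9, C2, C6 and back to N5, with the carbonyl oxygen on C6. In both members the ring comes apart at two bonds: C2-C6 breaks and C9-N5 breaks. C2-C9 rises to a double bond, and N5-C6 rises to a double bond. The aryl ring is attached directly to N5, a reacting atom, and stays there. The acetyl or methoxy group stands on the ring carbon para to the one bearing N5, on no reacting atom and next to none. The products are ethene, made of C2 and C9, and an aryl isocyanate that keeps the aryl group of its member.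

The numbers compared are electronic energies in the gas phase; a gap is called only where it is larger than 1.0 kcal/mol; one set of geometries, from B3LYP-D3(BJ)/def2-SVP, serves both levels; the zero of both barriers is the reactant at its lowest located minimum.

At M06-2X/def2-TZVP one finds a barrier of 61.0 kcal/mol for the 4-acetylphenyl member and of 59.6 kcal/mol for the 4-methoxyphenyl member: the 4-methoxyphenyl member has the lower barrier, by 1.4 kcal/mol.

At ωB97M-V/def2-TZVP, the 4-acetylphenyl member has a barrier of 60.8 kcal/mol and the 4-methoxyphenyl member one of 60.5 kcal/mol, a gap of 0.3 kcal/mol: too close to call.

The barriers move by -0.2 kcal/mol for the 4-acetylphenyl member and by +0.9 kcal/mol for the 4-methoxyphenyl member between M06-2X/def2-TZVP and ωB97M-V/def2-TZVP; taken as the 4-methoxyphenyl member's barrier less the 4-acetylphenyl member's, the gap is -1.4 kcal/mol at M06-2X/def2-TZVP and -0.3 kcal/mol at ωB97M-V/def2-TZVP, a move of 1.1 kcal/mol.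

Taking the counted pairs of the class together, 41 pairs of 32 reactions, a gap moves by 0.1 kcal/mol in the median where a barrier moves by 0.2 kcal/mol (sizes alone), and by 0.3 kcal/mol or less in eight pairs of ten; of the 11 pairs whose gap is called at M06-2X/def2-TZVP, the order at ωB97M-V/def2-TZVP is the same in 8, the reverse in none and too close to call in 3; the class's count takes in this pair too.

For a further pair of this class, the estimate of the gap at ωB97M-V/def2-TZVP is the gap at M06-2X/def2-TZVP, to within 0.3 kcal/mol in eight cases of ten; against a gap's 0.1 kcal/mol, a barrier's own median move is 0.2 kcal/mol: twice as much or more; these numbers are on the change of level alone, not on how true either level is.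

For this pair the gap's move is 1.1 kcal/mol: beyond the 0.3 kcal/mol that covers eight cases of ten; the order of the two is called at M06-2X/def2-TZVP and too close to call at ωB97M-V/def2-TZVP.

How often such an estimate holds was counted on some computed cases of the class; for further cases it may hold less often.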